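`[H]/N=[CH:3]/[O:5]C.[H]/N=[CH:9]/N`

The bonds of this step change in a ring of four atoms at the saddle point, C3, C9, H9 and O5, and the reaction as drawn is `[H]/N=[CH:3]/[O:5]C.[H]/N=[CH:9]/N>>C[OH:5].[H]/N=[CH:3]/[C:9](N)=N\[H]`. The steps classed with this one are steps that start from two molecules, taken from a public data set and computed anew; they share one pattern of bonds with it: a carbon-carbon bond forms, a hydrogen-oxygen bond forms, a carbon-hydrogen bond breaks and a carbon-oxygen bond breaks. In the steps of one class the same bonds change and the same ones share an atom; the members have at most 10 non-hydrogen atoms.

One molecule, `[H]/N=[CH:3]/[O:5]C`, has C3 at its centre: this carbon bears one hydrogen, a double bond to an imine nitrogen with a hydrogen of its own, and a single bond to O5, the oxygen of a methoxy group. The other molecule, `[H]/N=[CH:9]/N`, is formamidine: here C9 bears H9, an amino group and a double bond to a second imine nitrogen, again with its own hydrogen. Each reacting carbon thus carries one hydrogen and two other non-carbon atoms, and neither molecule holds a carbon-carbon bond as drawn. C3-C9 forms between the two molecules. C9-H9 breaks and O5-H9 forms. C3-O5 breaks, and this parts the methoxy oxygen from C3. One product is methanol, `C[OH:5]`, in which O5 now bears the former H9 beside its methyl group. The other, `[H]/N=[CH:3]/[C:9](N)=N\[H]`, is new in its carbon-carbon bond: C3 now bears C9 where it held O5, and C9 bears C3 where it held H9.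

In this class two molecules meet at the saddle point; level, geometries and harmonic frequencies: B3LYP-D3(BJ)/def2-SVP, gas phase; both barriers count from the separated molecules. A barrier with zero-point energy is the electronic barrier plus the change in the energy that vibrations retain at absolute zero. This step's barrier is 77.8 kcal/mol in electronic energy and 75.0 kcal/mol with zero-point energy: a correction of -2.8 kcal/mol. 71 steps counted for the class: a median correction of -3.0 kcal/mol, four in five between -4.0 kcal/mol and -2.1 kcal/mol; this step's correction lies inside that range. To estimate a further step of this class, take 3.0 kcal/mol off its electronic barrier and expect to be within 1.0 kcal/mol, as for at least four in five counted steps. Here: 74.8 kcal/mol with the median correction, 75.0 kcal/mol by the calculation: 0.2 kcal/mol apart, inside the margin.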